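Which bonds change in this step, and what can its barrier tell me about a further step of its kind?

Start with the groups on the reacting atoms in the drawing: `COC(=O)[N-:8]/[N+:5](C)=[N:6]/C.[CH2:2]=[CH2:1]>>COC(=O)[N:8]1[N:5](C)[N:6](C)[CH2:2][CH2:1]1`. The step drawn here, read from left to right, is a 1,3-dipolar cycloaddition of an azimine to an alkene.

Take the azimine `C/[N:6]=[N+:5](\C)[N-:8]C(=O)OC` atom by atom. Its chain of three nitrogens runs N8, N5, N6. N8 is a terminal nitrogen with the formal negative charge, and it carries a methoxycarbonyl group, whose carbonyl carbon is bonded straight to that nitrogen. N5 is the central nitrogen, with the formal positive charge and a methyl group. N6, the other terminal nitrogen, also carries a methyl group and is joined to N5 by the drawn double bond. The alkene `[CH2:2]=[CH2:1]` is ethene, with two methylene ends, C1 and C2. Two bonds form: N6-C2 joins one end of the chain to one carbon, and N8-C1 joins the other end to the other carbon. N6-N5 drops to a single bond, and C2-C1 drops to a single bond. The product `COC(=O)N1CCN(C)N1C` is a saturated ring of five atoms with no formal charges.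

A barrier is counted from the separated molecules; nothing was optimised in a solvent model: the gas-phase geometries are kept, and the energy in such a model is computed on them as they are; the barriers told here are electronic energies, all at B3LYP-D3(BJ)/def2-SVP. From a conductor-like polarizable continuum model of acetonitrile to the SMD (solvation model based on density) continuum model of acetonitrile this step's barrier goes from 7.4 kcal/mol to 6.4 kcal/mol, and the shift is -1.0 kcal/mol. Looking at all 224 counted steps of this class, this change of model moves the barrier by -0.7 kcal/mol in the median; -1.2 kcal/mol to -0.3 kcal/mol covers eight of ten steps; this step belongs to those counted and lies within that span. With a further step of the class in view, take 0.7 kcal/mol off its barrier in the conductor-like model of acetonitrile to estimate the one in the SMD model of acetonitrile; that estimate has a margin of 0.5 kcal/mol, the span's greatest distance from the median; the margin tells how well the one model's barrier can stand in for the other's, nothing on either model's accuracy; more than half of the median shift is margin here (0.5 kcal/mol of 0.7 kcal/mol): the direction carries to a further step, the size much less so. On the present step 7.4 kcal/mol less 0.7 kcal/mol comes out at 6.7 kcal/mol; the calculation in the SMD model of acetonitrile gives 6.4 kcal/mol, a distance of 0.3 kcal/mol, inside the margin; had nothing been taken off, 1.0 kcal/mol would lie between the two.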